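What could the forecaster see, and what was hidden from it? It saw the drawn structures, the list of changing bonds and the setting of the calculation, and it saw no computed number at all. The reactants are `N[CH:8]=[O:6]` and `C=C(C)[CH:1](C)[NH2:9]`, and the products are `N[CH2:8][OH:6]` and `[H]/[N:9]=[C:1](\C)C(=C)C`. Reading the drawings side by side is free to anyone. H1 sits on C1 in the amine and on C8 in the amino alcohol. H9 sits on N9 in the amine and on O6 in the amino alcohol. Two bonds form, C8-H1 and O6-H9. Two bonds break, H1-C1 and H9-N9. Between the drawings C1-N9 rises to a double bond, and C8-O6 drops to a single bond. The six reacting atoms C1, H1, C8, O6, H9 and N9 make up a ring at the transition state.

What has to be known to name a barrier from this alone? The forecaster reasoned that the carbon of the amide would be a poor acceptor for a hydride-like hydrogen. It reasoned that the amide would give up a stabilisation of its carbonyl group on reduction. The barrier should therefore stand above that of a plain aldehyde and amine pair, in the forecaster's view. It expected some of the height to be taken back by attraction between the two reactants.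

What has to be known to place the transition state? The forecaster expected the products to lie above the reactants in energy, so it expected a late, product-like transition state. The hydrogen H1 should then sit close to C8, the forecaster thought, closer than to C1. For H9 the forecaster expected an appreciable displacement from N9. It pictured O6 as alkoxide-like and the nitrogen side as iminium-like once H1 came near C8, so that H9 could move readily.

The energies are electronic energies at B3LYP-D3/TZVP in the gas phase, each side as the set optimised it, each molecule on its own: the energies and the saddle point come from the RGD1 data set, which assigned the saddle point to this reaction with a trained classifier and reports no path followed from it at a DFT level. Ours are the bond orders (Wiberg, IAO basis) and the IAO charges, at B3LYP-D3(BJ)/def2-SVP on the set's geometries.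

Where does H1 stand between its two carbons? The optimised saddle point has C8-H1 measuring 1.24 Å at the transition state and H1-C1 measuring 1.61 Å. On the new bond to C8: the forecast of 1.25 Å for C8-H1 came out 0.01 Å too long, which counts as a hit.

Where does H9 stand between nitrogen and oxygen? Here the geometry shows H9-N9 measuring 1.15 Å and O6-H9 measuring 1.38 Å. The forecast of 1.25 Å for H9-N9 came out 0.10 Å too long, which counts as a hit.

Lengths of different kinds of bond are awkward to set against each other. How are the bond orders distributed in the ring? For the two forming bonds, the bond order of O6-H9 at the transition state, 0.30, is smaller than that of C8-H1, 0.64. For the two breaking bonds, the bond order of H9-N9 at the transition state, 0.60, is larger than that of H1-C1, 0.26. The two bonds that only change their order have a C1-N9 bond order of 1.38 at the transition state and a C8-O6 bond order of 1.25.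

A bond order says what it means only against its values in reactant and product. How far has each bond come by that scale? For the carbon-bound hydrogen, H1-C1 has made 71% of its change in bond order at the transition state, and C8-H1 has made 69% of its change in bond order. For the other hydrogen, H9-N9 has made 35% of its change in bond order, and O6-H9 has made 34% of its change in bond order. Setting the transfers of the two hydrogens side by side, at the transition state, C8-H1 is further along than O6-H9, and at the transition state, H9-N9 is less advanced than H1-C1.

What do the four shares say of the saddle point as a whole? The calculation answers that on average the four forming and breaking bonds stand at 52% of their change in bond order at the transition state. As to its position, the blind forecast that the transition state would be late does not hold: the saddle point is central.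

What remains is the energy, in three numbers. How do the two sides compare? The products and reactants differ by a reaction energy that comes to 16.6 kcal/mol. How high is the way back? The back reaction meets a 24.4 kcal/mol reverse barrier above the separate products. And how high is the forward climb? The saddle point corresponds to a barrier of 41.0 kcal/mol above the separate reactants. Against that number, the blind forecast of 38.0 kcal/mol for the barrier came out 3.0 kcal/mol too low.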